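`C[C@@:5]1(c2ccc(Br)cc2)[CH:2]=[CH:8][CH2:1][S:7]1(=O)=O`

The ring of the reactant has five atoms. The sulfur atom S7 bears two oxygens and is bonded to the methylene carbon C1 and to the quaternary carbon C5. C5 carries a methyl group and a bromophenyl group and is bonded to C2, one end of the ring double bond; C8, the other end, is bonded to C1. The step runs as `C[C@@:5]1(c2ccc(Br)cc2)[CH:2]=[CH:8][CH2:1][S:7]1(=O)=O>>C/[C:5](c1ccc(Br)cc1)=[CH:2]/[CH:8]=[CH2:1].O=[S:7]=O`. The step drawn here, read from left to right, is a cheletropic loss of sulfur dioxide from a 3-sulfolene to a diene. Both C5-S7 and C1-S7 break, so S7 leaves with its two oxygens as sulfur dioxide. C5-C2 rises to a double bond, C8-C1 rises to a double bond, and C2-C8 drops to a single bond. The methyl and aryl groups stay on C5, at one end of the new diene, and C1 becomes its methylene end.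

The forecaster reasoned from the extrusion of the unsubstituted ring and expected it to require heating. The forecaster reasoned that the methyl and aryl groups on C5 should stabilise the stretching C5-S7 bond and lower the barrier somewhat. The forecaster expected the step to release energy, since sulfur dioxide would be very stable and the diene would be conjugated with the aryl ring. That release should be limited, since two strong carbon-sulfur bonds would be lost and only pi bonding gained.

Unless something else is named, an energy here is an electronic energy at ωB97M-V/def2-TZVP on geometries from B3LYP-D3(BJ)/def2-SVP in the gas phase, and a barrier is counted from the reactant at its lowest located minimum. For the saddle point of this extrusion, the calculation finds a barrier in electronic energy above the reactant at its lowest located minimum at ωB97M-V/def2-TZVP//B3LYP-D3(BJ)/def2-SVP in the gas phase that comes to 31.9 kcal/mol. The blind forecast of 30.0 kcal/mol for the barrier in electronic energy above the reactant at its lowest located minimum at ωB97M-V/def2-TZVP//B3LYP-D3(BJ)/def2-SVP in the gas phase lies 1.9 kcal/mol under the calculated value and counts as a hit.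

The path has a reactant end of its own, a minimum that serves as a second zero. That choice yields a barrier in electronic energy above the minimum at the reactant end of the path at ωB97M-V/def2-TZVP//B3LYP-D3(BJ)/def2-SVP in the gas phase that comes to 31.6 kcal/mol.

The method can be varied next, with the structures left untouched. Keeping the structures of the saddle point and of the minima on both sides as B3LYP-D3(BJ)/def2-SVP gave them, the barrier in electronic energy above the reactant at its lowest located minimum in the gas phase is 17.9 kcal/mol at B3LYP-D3(BJ)/def2-SVP, 28.4 kcal/mol at M06-2X/6-31G(d), 29.5 kcal/mol at M06-2X/def2-TZVP, 30.9 kcal/mol at ωB97X-D/def2-TZVP and 31.9 kcal/mol at ωB97M-V/def2-TZVP. The same comparison can be put as shifts from the method that made the geometries. In electronic energy in the gas phase, the change from B3LYP-D3(BJ)/def2-SVP to M06-2X/6-31G(d)//B3LYP-D3(BJ)/def2-SVP raises the barrier, counted from the reactant at its lowest located minimum, by 10.5 kcal/mol. Likewise, in electronic energy in the gas phase, the change from B3LYP-D3(BJ)/def2-SVP to M06-2X/def2-TZVP//B3LYP-D3(BJ)/def2-SVP raises the barrier, counted from the reactant at its lowest located minimum, by 11.7 kcal/mol, and in electronic energy in the gas phase, the change from B3LYP-D3(BJ)/def2-SVP to ωB97X-D/def2-TZVP//B3LYP-D3(BJ)/def2-SVP raises the barrier, counted from the reactant at its lowest located minimum, by 13.0 kcal/mol.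

Solvent comes last among the variations, first a polar one and then a second one. Going from the gas phase to a conductor-like polarizable continuum model of acetonitrile at B3LYP-D3(BJ)/def2-SVP, in electronic energy, raises the barrier, counted from the reactant at its lowest located minimum, by 1.1 kcal/mol, and going from the gas phase to the SMD (solvation model based on density) continuum model of acetonitrile at B3LYP-D3(BJ)/def2-SVP, in electronic energy, raises the barrier, counted from the reactant at its lowest located minimum, by 1.3 kcal/mol. The second solvent enters in the same two ways: going from the gas phase to a conductor-like polarizable continuum model of toluene at B3LYP-D3(BJ)/def2-SVP, in electronic energy, moves the barrier, counted from the reactant at its lowest located minimum, by 0.6 kcal/mol, which counts as about the same, and going from the gas phase to the SMD (solvation model based on density) continuum model of toluene at B3LYP-D3(BJ)/def2-SVP, in electronic energy, moves the barrier, counted from the reactant at its lowest located minimum, by 0.5 kcal/mol, which counts as about the same.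

The step ends at the diene `C=C/C=C(/C)c1ccc(Br)cc1` and sulfur dioxide `O=S=O`. The calculation assigns the step a reaction energy of 10.5 kcal/mol in electronic energy between the minima at the two ends of the path at ωB97M-V/def2-TZVP//B3LYP-D3(BJ)/def2-SVP in the gas phase. The method of the geometries yields a reaction energy of -1.2 kcal/mol in electronic energy between the minima at the two ends of the path at B3LYP-D3(BJ)/def2-SVP in the gas phase. A further count gives a reaction energy of 14.0 kcal/mol in electronic energy between the separate, relaxed molecules of the two sides at ωB97M-V/def2-TZVP//B3LYP-D3(BJ)/def2-SVP in the gas phase. The blind forecast of -12.0 kcal/mol for the reaction energy in electronic energy between the separate, relaxed molecules of the two sides at ωB97M-V/def2-TZVP//B3LYP-D3(BJ)/def2-SVP in the gas phase lies 26.0 kcal/mol under the calculated value.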